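What does "the barrier" mean for this step, and how high is it?

Start with the drawing, `C/[C:8]([CH3:6])=[CH:2]/[CH:5]=[N:4]/c1cccc(C#N)c1>>C[C:8](=[CH2:6])/[CH:2]=[CH:5]\[NH:4]c1cccc(C#N)c1`. On the left, C6 is a methyl carbon carrying H6, and it sits on C8, which also carries a second methyl group. C8 is double-bonded to C2, C2 is joined to C5, and C5 is double-bonded to N4. N4 carries a phenyl ring with a cyano group meta to it. On the right, the former H6 stands on N4, and C6 has become a methylene end.

The step drawn here, read from left to right, is a [1,5] sigmatropic shift of hydrogen from a methyl group, cis to the imine carbon and facing the lone pair of nitrogen, to the nitrogen of a 1-azadiene, giving a dienamine.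

So H6-N4 forms and H6-C6 breaks. C6-C8 and C2-C5 each rise to a double bond, while C8-C2 and C5-N4 each drop to a single bond.

The forecaster reasoned that the hydrogen would have to be shared between two distant ends of the chain while the pi system rehybridised. It expected nitrogen as the accepting atom to lower the barrier somewhat, since its lone pair and the polarity of the imine would give the moving hydrogen partial protonic character. The aryl ring with its cyano group was thought to ease that transfer further. The forecaster expected a barrier below that of an all-carbon shift of this type. For the energy of the product, the forecaster reasoned that going from imine to enamine would normally cost energy. It expected the lost alkene substitution to add to that cost. Dienamine conjugation and the electron-poor aryl ring should compensate only partly, so the step should end uphill.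

Now for the number itself, and the choices behind it. Barriers are counted from the reactant at its lowest located minimum; unless something else is named they are given in electronic energy, in the gas phase, at ωB97M-V/def2-TZVP//B3LYP-D3(BJ)/def2-SVP. On that footing, the calculation arrives at a 29.3 kcal/mol barrier in electronic energy above the reactant at its lowest located minimum at ωB97M-V/def2-TZVP//B3LYP-D3(BJ)/def2-SVP in the gas phase. The blind forecast of 30.0 kcal/mol for the barrier in electronic energy above the reactant at its lowest located minimum at ωB97M-V/def2-TZVP//B3LYP-D3(BJ)/def2-SVP in the gas phase lies 0.7 kcal/mol over the calculated value and counts as a hit.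

A second starting point is the minimum that the path itself reaches on the reactant side. The same saddle point then carries a 29.2 kcal/mol barrier in electronic energy above the minimum at the reactant end of the path at ωB97M-V/def2-TZVP//B3LYP-D3(BJ)/def2-SVP in the gas phase.

Next, keep the structures and change the method. On the geometries optimised at B3LYP-D3(BJ)/def2-SVP, the saddle point's and those of the minima on both sides, the barrier in electronic energy above the reactant at its lowest located minimum in the gas phase comes to 25.4 kcal/mol at B3LYP-D3(BJ)/def2-SVP, 29.9 kcal/mol at B3LYP/6-31G(d), 27.0 kcal/mol at B3LYP-D3(BJ)/def2-TZVP, 24.7 kcal/mol at PBE0-D3(BJ)/def2-TZVP and 29.3 kcal/mol at ωB97M-V/def2-TZVP. Each of these can also be read as a shift from the level of the geometry. Going from B3LYP-D3(BJ)/def2-SVP to B3LYP/6-31G(d)//B3LYP-D3(BJ)/def2-SVP, in electronic energy in the gas phase, raises the barrier, counted from the reactant at its lowest located minimum, by 4.5 kcal/mol. Against that same reference, going from B3LYP-D3(BJ)/def2-SVP to B3LYP-D3(BJ)/def2-TZVP//B3LYP-D3(BJ)/def2-SVP, in electronic energy in the gas phase, raises the barrier, counted from the reactant at its lowest located minimum, by 1.6 kcal/mol. A change of functional comes last: going from B3LYP-D3(BJ)/def2-SVP to PBE0-D3(BJ)/def2-TZVP//B3LYP-D3(BJ)/def2-SVP, in electronic energy in the gas phase, moves the barrier, counted from the reactant at its lowest located minimum, by 0.7 kcal/mol, which counts as about the same.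

That leaves the place where the step leads. The step shows a reaction energy of 2.7 kcal/mol in electronic energy between the minima at the two ends of the path at ωB97M-V/def2-TZVP//B3LYP-D3(BJ)/def2-SVP in the gas phase. Beside it stands a reaction energy of 1.8 kcal/mol in electronic energy between the minima at the two ends of the path at B3LYP-D3(BJ)/def2-SVP in the gas phase. The calculation also has a reaction energy of 2.8 kcal/mol in electronic energy between the separate, relaxed molecules of the two sides at ωB97M-V/def2-TZVP//B3LYP-D3(BJ)/def2-SVP in the gas phase. The blind forecast of 5.0 kcal/mol for the reaction energy in electronic energy between the separate, relaxed molecules of the two sides at ωB97M-V/def2-TZVP//B3LYP-D3(BJ)/def2-SVP in the gas phase lies 2.2 kcal/mol over the calculated value.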